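`N[C@H:8]1[CH:1]=[CH:9][CH2:5]1`

The bond that has to be broken is C8-C5, in this reaction: `N[C@H:8]1[CH:1]=[CH:9][CH2:5]1>>N/[CH:8]=[CH:1]/[CH:9]=[CH2:5]`. The step drawn here, read from left to right, is an electrocyclic ring opening of a cyclobutene.

The reactant is a cyclobutene with one amino group on it. Its ring has four carbons, in the order C8, C1, C9, C5, with C5 joined back to C8. C8 is the ring carbon that carries the amino group, and it also carries one hydrogen; it is the one stereocentre in the molecule, drawn with a defined configuration. C5 is a methylene carbon with two hydrogens and no substituent. C1 and C9 are the two alkene carbons of the ring, each with one hydrogen, joined by the ring's double bond. The amino nitrogen therefore stands on one end of the bond that has to go, and the other end of that bond is the methylene carbon.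

C8-C5 breaks, and that is the one bond lost; no bond forms between atoms that were apart. The nitrogen stays out of the list of changes: its bond to C8 remains as drawn, and no hydrogen moves. C1-C9 drops to a single bond. C8-C1 rises to a double bond, and C9-C5 rises to a double bond. The product is an open-chain diene: C8 is now an alkene carbon bearing the amino group and one hydrogen, with the stereocentre gone, and C5 is a terminal methylene. As drawn, the amino group and C9 stand trans across C8-C1.

Electronic energies in the gas phase, barriers from the reactant at its lowest located minimum; both levels on geometries from B3LYP-D3(BJ)/def2-SVP. This step's barrier is 20.9 kcal/mol at B3LYP-D3(BJ)/def2-SVP and 24.8 kcal/mol at ωB97M-V/def2-TZVP: it moves by +3.9 kcal/mol. Of its class 208 steps are computed alike: for them that move has a median of +3.4 kcal/mol, and eight of ten lie between +1.7 kcal/mol and +4.7 kcal/mol: this step lies inside that span. A next step of this class computed alike: its barrier at B3LYP-D3(BJ)/def2-SVP plus the class's median, give or take 1.7 kcal/mol, is what to expect at ωB97M-V/def2-TZVP: it held in eight of ten or more of these steps. This step's own sum, 24.3 kcal/mol, misses its barrier at ωB97M-V/def2-TZVP by 0.5 kcal/mol: within the allowance.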